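The drawn structure is this: `[Ni:5]([Br:3])([CH2:4][CH2:1]c1cc(ccc1C)NNc1[nH]c([nH]c(c1)=O)=O)<-[P:2](C1CCCCC1)(c1c(cccc1)-c1c(OC)cccc1OC)C1CCCCC1>>[NiH:5]<-1(<-[P:2](C2CCCCC2)(C2CCCCC2)c2ccccc2-c2c(cccc2OC)OC)(<-[CH2:4]=[CH:1]1c1c(C)ccc(c1)NNc1cc([nH]c(=O)[nH]1)=O)[Br:3]`. Begin at the far end of the alkyl ligand, at the six-membered pyrimidinedione ring, which holds two ring nitrogens, each carrying hydrogen, and two carbonyl groups. A chain of two linked nitrogens joins this ring to a benzene ring that also carries a methyl group. The methyl sits on the ring carbon next to the one bearing C1. C1 holds H1 and is bonded to C4, a methylene carbon, and C4 is bonded to Ni5, which ends the walk at the metal. In kind, the step is a beta-hydride elimination at nickel. The ligands on Ni5 at the start include a dimethoxybiphenylyl dicyclohexylphosphine and bromide. Coordinates and energies are those of OrbMol v2, a neural network potential. As the drawing has it, Ni5-H1 forms while C1-H1 breaks; C1 joins Ni5 as part of the bound alkene.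

Does the metal touch anything beyond its drawn bonds at the start? It is not drawn, but at the start H1 and C1 are already held by Ni5, an agostic contact. Which atoms lie across the metal from one another, and does that arrangement hold through the step? On Ni5, C4 lies opposite P2 at the start and the former H1 opposite Br3 at the end; forms with the ligands rearranged were left out.

How far does H1 travel toward the metal across the three points? Ni5-H1 is 1.67 Å at the outset, 1.44 Å at the top and 1.43 Å at the finish, and at the outset C1-H1 reads 1.20 Å. How long is C1-H1 at the top? No length is given for C1-H1 at the saddle, where the method is less certain. How near does Ni5 stand to the carbons of the chain? Ni5-C1 is 2.13 Å at the outset, and Ni5-C4 moves from 1.88 Å at the outset to 2.01 Å at the top. What of the carbon pair that becomes the alkene? At the top C4-C1 is 1.40 Å; it is 1.49 Å at the outset and 1.36 Å at the finish. How do the other ligands respond? Ni5-P2 is 2.28 Å at the outset, 2.21 Å at the top and 2.15 Å at the finish, and Ni5-Br3 runs from 2.32 Å through 2.38 Å at the top to 2.40 Å. What of the angle between P2 and H1 at Ni5? At the top the angle P2-Ni5-H1 comes to 76°; it is 82° at the outset and 68° at the finish.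

Now the energies. OrbMol v2 approximates ωB97M-V/def2-TZVPD; a small network trained at this level on like steps corrected the electronic energies. In which spin state does the complex sit? The complex was taken as a singlet throughout. Barriers count from the first minimum, as gas-phase electronic energy. The forward path requires a climb of 3.3 kcal/mol to the saddle point. One initial conformer underlies the barrier. The end minus the start comes to 0.4 kcal/mol, and the two count as level. What remains to weigh? In one direction, forward or back, the barrier is near the error of the method. The electronic energies include no zero-point energy, while a hydrogen moves in this step.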